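Which groups sit on or next to the reacting atoms? The reaction as drawn is `COC(=O)C[C:4]#[N+:3][S-:5].C[C:1](C=O)=[CH2:6]>>COC(=O)C[C:4]1=[N:3][S:5][CH2:6][C@:1]1(C)C=O`. The step drawn here, read from left to right, is a 1,3-dipolar cycloaddition of a nitrile sulfide to an alkene.

The nitrile sulfide `COC(=O)C[C:4]#[N+:3][S-:5]` offers a chain of three reacting atoms: C4, N3 and S5. C4 is triply bonded to N3, N3 carries the formal positive charge, and S5, bonded to N3, carries the formal negative charge. C4 also bears a methylene group, and that methylene group bears a methyl ester group.

And the alkene? In `[CH2:6]=[C:1](C)C=O` the double bond joins C1 and C6. C1 bears a methyl group and an aldehyde group. C6 is a methylene end with two hydrogens and no other substituent.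

Which atoms of the two molecules join? C4 joins C1, and S5 joins C6. Two bonds form, C4-C1 and S5-C6, one at each end of the three-atom chain.

What becomes of the multiple bonds between the reacting atoms? C1-C6 drops to a single bond. C4-N3, drawn triple in the nitrile sulfide, is drawn double in the product. The formal charges on N3 and S5 are absent from the product as drawn.

Which groups stand apart from these changes? The ester group and the aldehyde group are drawn alike on both sides of the arrow, and so is the methyl group on C1.

What is new in the product `COC(=O)C[C:4]1=[N:3][S:5][CH2:6][C@:1]1(C)C=O`? It has a five-membered ring made of C4, N3, S5, C6 and C1. C1 now bears four carbon neighbours and is drawn as a stereocentre, and S5 is now bonded to both N3 and C6.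

Both barriers are electronic energies in the gas phase, counted from the complex of the two partners, on geometries from B3LYP-D3(BJ)/def2-SVP. The two molecules first bind to a complex that lies 3.6 kcal/mol below them at B3LYP/def2-SVP; from the separated molecules the saddle point stands at 9.1 kcal/mol: the barriers here count from the complex, where the climb starts. The depth of the complex is no sharp number here: in a double-zeta basis close partners borrow each other's basis functions, and that lowers both the complex and the transition state by a few kcal/mol against the separated molecules.

Between B3LYP/def2-SVP and B3LYP-D3(BJ)/def2-SVP this step's barrier moves by -2.7 kcal/mol: from 12.7 kcal/mol to 10.0 kcal/mol. That move has a median of -2.7 kcal/mol in its class (667 steps computed alike) and runs from -3.8 kcal/mol to -1.2 kcal/mol in eight of ten: this step lies inside that span. Add the class's median to a barrier at B3LYP/def2-SVP: in eight of ten or more of these steps the sum lay within 1.5 kcal/mol of the barrier at B3LYP-D3(BJ)/def2-SVP; on a next step of the class allow for as much. On this step itself 12.7 kcal/mol with the median added gives 10.0 kcal/mol, 0.0 kcal/mol from the 10.0 kcal/mol at B3LYP-D3(BJ)/def2-SVP: within that allowance; taken as it is, the barrier at B3LYP/def2-SVP misses that at B3LYP-D3(BJ)/def2-SVP by 2.7 kcal/mol; this step is itself among the 667 steps counted.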